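Two molecules, two ways to join them: that is today's case. You start from one pair of molecules, and what differs between the two paths is the pairing of their carbons. Which carbons are on offer? In `O=[C:2]=[C:5](F)F` the carbonyl carbon C2 is doubly bonded to C5, and C5 carries both fluorines. In `CC[C:8]#[C:4]OC(C)=O` a triple bond joins C8, which bears the ethyl group, to C4, which bears the acetoxy group through its oxygen.

On the lighter-group carbon to carbonyl carbon path, drawn as `O=[C:2]=[C:5](F)F.CC[C:8]#[C:4]OC(C)=O>>CC[C:8]1=[C:4](OC(C)=O)[C:5](F)(F)[C:2]1=O`, C8 meets C2, and the new bonds are C2-C8 and C5-C4. On the heavier-group carbon to carbonyl carbon path, drawn as `O=[C:2]=[C:5](F)F.CC[C:8]#[C:4]OC(C)=O>>CC[C:8]1=[C:4](OC(C)=O)[C:2](=O)[C:5]1(F)F`, the pairs cross, and the new bonds are C2-C4 and C5-C8. Either way two bonds form, C4-C8 drops to a double bond, and C5-C2 drops to a single bond. The two products are `CCC1=C(OC(C)=O)C(F)(F)C1=O` and `CCC1=C(OC(C)=O)C(=O)C1(F)F`. Each of them holds a four-membered ring. Keep both drawings in view; you will follow each in turn.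

What is open? At each transition state, how far has each new bond come? How high is each barrier? Does the pairing leave any mark on the charges?

You need one convention for the bonds and charges: bond orders are Wiberg bond orders in the IAO basis and charges are IAO charges, at B3LYP-D3(BJ)/def2-SVP. Take the path that joins C8 to C2. How far have its new bonds moved at the saddle point? C2-C8 has covered 33% of the way to its product bond order at the transition state of the lighter-group carbon to carbonyl carbon path, while C5-C4 has covered 5% of the way to its product bond order. Now turn to the path that joins C4 to C2: C2-C4 has covered 28% of the way to its product bond order at the transition state of the heavier-group carbon to carbonyl carbon path, while C5-C8 has covered 6% of the way to its product bond order.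

How high are the barriers? Here the ground rule for every energy comes in: unless something else is named, an energy here is an electronic energy at ωB97M-V/def2-TZVP on geometries from B3LYP-D3(BJ)/def2-SVP in the gas phase and a barrier is counted from the separated molecules. Set side by side, the barrier in electronic energy above the separated molecules at ωB97M-V/def2-TZVP//B3LYP-D3(BJ)/def2-SVP in the gas phase on the heavier-group carbon to carbonyl carbon path, 4.2 kcal/mol, and that on the lighter-group carbon to carbonyl carbon path, 4.1 kcal/mol, are about the same. How wide is the gap between them? The barrier in electronic energy above the separated molecules at ωB97M-V/def2-TZVP//B3LYP-D3(BJ)/def2-SVP in the gas phase of the lighter-group carbon to carbonyl carbon path and that of the heavier-group carbon to carbonyl carbon path lie 0.1 kcal/mol apart, which counts as about the same. Can you name one path from this? The lighter-group carbon to carbonyl carbon path and the heavier-group carbon to carbonyl carbon path lie too close to name a winner.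

Now ask what sets the two transition states apart, one question at a time. Where does each saddle point stand along its path? The transition state is early in both paths. Which new bond has come further on each path? On one path, C2-C8 is further along than C5-C4 at the transition state of the lighter-group carbon to carbonyl carbon path. On the other, C2-C4 is further along than C5-C8 at the transition state of the heavier-group carbon to carbonyl carbon path. Look at the atom those two bonds share: C2, the carbonyl carbon.

What about the charges? The two paths are about the same in the charge on C5 and the charge on C2, all at the transition state. Now look at the two carbons of the triple bond, the atoms where the pairing differs. You meet C8 with a charge of -0.06 e at the transition state of the lighter-group carbon to carbonyl carbon path beside C4 with a charge of 0.21 e. Turn the pairing round and you meet C8 with a charge of 0.01 e at the transition state of the heavier-group carbon to carbonyl carbon path beside C4 with a charge of 0.14 e.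

And the two ring products, measured against the starting pair? The reaction energy in electronic energy between the separate, relaxed molecules of the two sides at ωB97M-V/def2-TZVP//B3LYP-D3(BJ)/def2-SVP in the gas phase on the heavier-group carbon to carbonyl carbon path, -86.1 kcal/mol, and that on the lighter-group carbon to carbonyl carbon path, -86.0 kcal/mol, are about the same. One more pair of barriers remains: the barrier in electronic energy above the separated molecules at B3LYP-D3(BJ)/def2-SVP in the gas phase on the heavier-group carbon to carbonyl carbon path, 0.1 kcal/mol, and that on the lighter-group carbon to carbonyl carbon path, -0.3 kcal/mol, are about the same.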